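`CC[C:7]([CH:4]=[CH2:8])=[CH2:5].Clc1ccccc1[CH:3]=[O:1]`

C5-C3 and C8-O1 are the two bonds we have to make in `CC[C:7]([CH:4]=[CH2:8])=[CH2:5].Clc1ccccc1[CH:3]=[O:1]>>CC[C:7]1=[CH:4][CH2:8][O:1][C@H:3](c2ccccc2Cl)[CH2:5]1`. Nothing on the board breaks outright. C3-O1 drops to a single bond, C5-C7 drops to a single bond, C4-C8 drops to a single bond, and C7-C4 rises to a double bond. Let us trace the new ring in the drawn product: C3, C5, C7, C4, C8 and O1, six members in all. The ethyl group stays on C7, and the chlorophenyl group stays on C3.

As drawn, from left to right, this step is a hetero-Diels-Alder reaction of a diene with a heterodienophile.

We take the saddle point and the minima on both sides as optimised at B3LYP-D3(BJ)/def2-SVP, and every other level is a single point on those geometries. At the saddle point the reacting atoms form a ring of six atoms, and its shape is endo. How high is this saddle point at the geometry's own level? What do the other levels make of the same structures?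

Unless something else is named, an energy here is an electronic energy at B3LYP-D3(BJ)/def2-SVP in the gas phase and a barrier is counted from the separated molecules. Our starting number on the board is a barrier that comes to 15.2 kcal/mol in electronic energy above the separated molecules at B3LYP-D3(BJ)/def2-SVP in the gas phase. Beside it we write a barrier that comes to 26.7 kcal/mol in electronic energy above the separated molecules at B3LYP/def2-SVP//B3LYP-D3(BJ)/def2-SVP in the gas phase. Now we come to a pair of levels that share a functional and differ in basis set. One member of the pair yields a barrier that comes to 19.0 kcal/mol in electronic energy above the separated molecules at M06-2X/6-311+G(d,p)//B3LYP-D3(BJ)/def2-SVP in the gas phase. Its partner yields a barrier that comes to 21.0 kcal/mol in electronic energy above the separated molecules at M06-2X/def2-TZVP//B3LYP-D3(BJ)/def2-SVP in the gas phase. Two levels remain, each with a functional of its own. The calculation next supplies a barrier that comes to 16.0 kcal/mol in electronic energy above the separated molecules at PBE0-D3(BJ)/def2-TZVP//B3LYP-D3(BJ)/def2-SVP in the gas phase. The final entry in this column is a barrier that comes to 20.6 kcal/mol in electronic energy above the separated molecules at ωB97M-V/def2-TZVP//B3LYP-D3(BJ)/def2-SVP in the gas phase.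

What about the two ends of the path? We open this second column with a -26.4 kcal/mol reaction energy in electronic energy between the separate, relaxed molecules of the two sides at B3LYP-D3(BJ)/def2-SVP in the gas phase. Under it goes a -19.6 kcal/mol reaction energy in electronic energy between the separate, relaxed molecules of the two sides at B3LYP/def2-SVP//B3LYP-D3(BJ)/def2-SVP in the gas phase. The pair comes next, with a -28.6 kcal/mol reaction energy in electronic energy between the separate, relaxed molecules of the two sides at M06-2X/6-311+G(d,p)//B3LYP-D3(BJ)/def2-SVP in the gas phase. Its partner contributes a -27.7 kcal/mol reaction energy in electronic energy between the separate, relaxed molecules of the two sides at M06-2X/def2-TZVP//B3LYP-D3(BJ)/def2-SVP in the gas phase. Then we add a -30.3 kcal/mol reaction energy in electronic energy between the separate, relaxed molecules of the two sides at PBE0-D3(BJ)/def2-TZVP//B3LYP-D3(BJ)/def2-SVP in the gas phase. The column closes with a -27.8 kcal/mol reaction energy in electronic energy between the separate, relaxed molecules of the two sides at ωB97M-V/def2-TZVP//B3LYP-D3(BJ)/def2-SVP in the gas phase.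

Back to the saddle point: how far, and which way, does each level stand from the number we began with? We take the dispersion term on its own here. At B3LYP-D3(BJ)/def2-SVP, in electronic energy, the D3(BJ) dispersion term lowers the barrier, counted from the separated molecules, by 11.5 kcal/mol. Turning to the pair, set against B3LYP-D3(BJ)/def2-SVP, M06-2X/6-311+G(d,p)//B3LYP-D3(BJ)/def2-SVP raises the barrier, counted from the separated molecules, by 3.8 kcal/mol; both barriers are in electronic energy in the gas phase. For its partner, set against B3LYP-D3(BJ)/def2-SVP, M06-2X/def2-TZVP//B3LYP-D3(BJ)/def2-SVP raises the barrier, counted from the separated molecules, by 5.8 kcal/mol; both barriers are in electronic energy in the gas phase. Now the two remaining levels, in the order we wrote them down. Here, set against B3LYP-D3(BJ)/def2-SVP, PBE0-D3(BJ)/def2-TZVP//B3LYP-D3(BJ)/def2-SVP moves the barrier, counted from the separated molecules, by 0.8 kcal/mol: the two values count as about the same; both barriers are in electronic energy in the gas phase. And for the last entry, set against B3LYP-D3(BJ)/def2-SVP, ωB97M-V/def2-TZVP//B3LYP-D3(BJ)/def2-SVP raises the barrier, counted from the separated molecules, by 5.4 kcal/mol; both barriers are in electronic energy in the gas phase.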